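Question: what does the step `C=[CH:2][O:8][CH2:4][NH2:5]>>[O:8]=[CH2:4].C=[CH:2][NH2:5]` do to its bonds, and what does its barrier come to? The reactant `C=[CH:2][O:8][CH2:4][NH2:5]` is a vinyl ether: O8 links C2, which bears one hydrogen and a double bond to a methylene end, to C4, a methylene carbon that also bears the amino group with N5. The products are formaldehyde `[CH2:4]=[O:8]` and vinylamine `C=[CH:2][NH2:5]`. The steps classed with this one are steps that start from one molecule, taken from two public data sets and computed anew; they share one pattern of bonds with it: a carbon-nitrogen bond forms, a carbon-nitrogen bond breaks, a carbon-oxygen bond breaks and a carbon-oxygen single bond becomes a double bond. For the class it counts which bonds change and which of them share an atom, nothing else in the molecule; no member has more than 10 non-hydrogen atoms. The reacting atoms C2, O8, C4 and N5 lie along one open chain in the reactant. C2 is an alkene carbon, and C4 stands between oxygen and nitrogen, bonded to both. O8 is bonded to the two carbons C2 and C4 and bears no hydrogen, while N5 is bonded to C4 and bears two hydrogens. In this step the amino group passes from C4 to C2, and the oxygen stays with C4. C4-N5 breaks and C2-O8 breaks. At the saddle point the reacting atoms form a ring of four atoms. N5-C2 forms, which puts the amino group on C2 of vinylamine, and C4-O8 rises to a double bond, which makes C4 and O8 the carbonyl group of formaldehyde. One level throughout, B3LYP-D3(BJ)/def2-SVP, gas phase, geometries and harmonic frequencies included; in this class one molecule passes through the saddle point; each barrier is taken from the minimum at the reactant end of the path. A barrier with zero-point energy is the electronic barrier plus the change in the energy that vibrations retain at absolute zero. This step's barrier is 60.4 kcal/mol in electronic energy and 59.1 kcal/mol with zero-point energy: a correction of -1.3 kcal/mol. 123 steps counted for the class: a median correction of -1.9 kcal/mol, four in five between -2.9 kcal/mol and -1.2 kcal/mol; this step's correction lies inside that range. To estimate a further step of this class, take 1.9 kcal/mol off its electronic barrier and expect to be within 1.0 kcal/mol, as for at least four in five counted steps. 60.4 kcal/mol less 1.9 kcal/mol leaves 58.5 kcal/mol; computed: 59.1 kcal/mol; the gap, 0.6 kcal/mol, lies inside the margin.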